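`CCC[CH2:6][OH:5].Fc1cc(F)cc([N:3]=[CH2:4])c1>>CCC[CH:6]=[O:5].Fc1cc(F)cc([NH:3][CH3:4])c1`

`CCC[CH2:6][OH:5].Clc1ccc([N:3]=[CH2:4])cc1>>CCC[CH:6]=[O:5].Clc1ccc([NH:3][CH3:4])cc1`

Each of the two reactions drawn here, read from left to right, is an uncatalysed transfer of two hydrogens from an alcohol to an imine.

What stays the same in the 3,5-difluorophenyl member and the 4-chlorophenyl member is the alcohol and the reacting end of the imine. The alcohol is butanol, a straight four-carbon chain ending in C6, which carries O5 and, among its hydrogens, H6; O5 carries the hydrogen H5. The imine has a double bond between N3 and C4, where C4 is a plain methylene end and N3 carries an aryl ring. The bond changes read the same in both members: H6-C6 and O5-H5 break, while H6-C4 and H5-N3 form. H6 ends up on carbon again and H5 moves from oxygen to nitrogen. C6-O5 rises to a double bond and C4-N3 drops to a single bond.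

The one group that is changed is the aryl ring on N3. In the 3,5-difluorophenyl member it is a benzene ring with two fluorines, each meta to the ring carbon bonded to N3. In the 4-chlorophenyl member it is a benzene ring with one chlorine, para to that carbon. The ring is bonded directly to N3, an atom where a new bond forms, and none of its own bonds is among those that change. The products are butanal, with C6 as the aldehyde carbon, and a secondary amine: N3 ends up bearing the former H5, a methyl group made of C4 and the former H6, and the member's ring.

The level B3LYP-D3(BJ)/def2-SVP and the gas phase apply to every barrier here; both kinds of energy are computed on one set of geometries, optimised at B3LYP-D3(BJ)/def2-SVP, with the harmonic frequencies from there; a barrier means, for both members, the height above the separated molecules; gaps of 1.0 kcal/mol or less are left uncalled; the free energies are for 298.15 K, each molecule taken as an ideal gas at 1 atm; at the saddle point the two molecules move as one: of two molecules' translation and rotation only one molecule's is left, and the free energy counts that loss where the electronic energy does not.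

In electronic energy one finds a barrier of 14.2 kcal/mol for the 3,5-difluorophenyl member and of 15.5 kcal/mol for the 4-chlorophenyl member: the 3,5-difluorophenyl member has the lower barrier, by 1.3 kcal/mol.

The 3,5-difluorophenyl member comes to a barrier of 24.4 kcal/mol in free energy, the 4-chlorophenyl member to one of 25.8 kcal/mol: the two lie 1.4 kcal/mol apart, and the 3,5-difluorophenyl member has the lower barrier.

The change from electronic energy to free energy moves the 3,5-difluorophenyl member's barrier by +10.2 kcal/mol and the 4-chlorophenyl member's by +10.3 kcal/mol; the gap, the 4-chlorophenyl member's barrier less the 3,5-difluorophenyl member's, goes from +1.3 kcal/mol to +1.4 kcal/mol: a move of 0.1 kcal/mol.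

With 192 pairs of 189 reactions of this class counted, by size, the median move is 10.4 kcal/mol for a barrier and 0.4 kcal/mol for a gap, and eight gaps of ten move by 1.0 kcal/mol or less; 103 of the pairs have a gap that is called in electronic energy: in free energy the order is kept in 88 of these, turned round in none and too close to call in 15; the class's count takes in this pair too.

Where a further pair of the class comes in, what the gap is in electronic energy serves as the estimate in free energy, and eight of ten stay within 1.0 kcal/mol of that; a barrier by itself moves by 10.4 kcal/mol in the median, at least twice as far as a gap (0.4 kcal/mol); what is counted is what the change of the kind of energy does to a pair's gap, not the error of the harmonic treatment.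

For this pair the gap's move is 0.1 kcal/mol: within the 1.0 kcal/mol that covers eight cases of ten; the 3,5-difluorophenyl member has the lower barrier in electronic energy and in free energy alike: the order holds.

How often such an estimate holds was counted on some computed cases of the class; for further cases it may hold less often.

B3LYP-D3(BJ)/def2-SVP puts the electronic barriers too low: on the same geometries ωB97M-V/def2-TZVP gives 25.2 kcal/mol for the 3,5-difluorophenyl member and 27.1 kcal/mol for the 4-chlorophenyl member.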